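The forecaster saw the structures, the bonds that change, the level and the medium. It saw no number of the calculation. I start from the same drawing: `C/[N+:1]([CH2-:3])=[CH:2]/C.C[C:5](C)=[CH:4]C(F)F>>C[N:1]1[CH2:3][C@H:4](C(F)F)[C:5](C)(C)[C@@H:2]1C`.

The step drawn here, read from left to right, is a 1,3-dipolar cycloaddition of an azomethine ylide to an alkene.

Partner A is `[CH2-:3]/[N+:1](C)=[CH:2]\C`, which bears N1, C2 and C3, and partner B is `C[C:5](C)=[CH:4]C(F)F`, which bears C4 and C5.

I read the atoms off one at a time. N1 carries a methyl group and stands between C2 and C3. C2 bears a methyl group. C3 is a methylene end. On the other partner, C4 carries the difluoromethyl group. C5 carries two methyl groups. Two bonds form, C2-C5 and C3-C4. C5-C4 drops to a single bond. C2-N1 drops to a single bond. The product is a ring of five atoms: N1, C2, C5, C4 and C3.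

Now I follow the forecaster, in short. The forecaster reasoned that both ends of the ylide would be rich in electrons. It reasoned that the fluorines would pull density from C4 and make it the more electrophilic carbon, a ranking that is probably mistaken, as the usual polarity of such an alkene gives that role to C5. It thought that the two methyl groups on C5 would push density toward C4 as well. The forecaster judged that a methyl-bearing ylide carbon would pay dearly to reach a carbon with two methyl groups. So C3-C4 should be the shorter contact at the transition state, and C2-C5 should stay long. The forecaster expected the electronic cost to be low for so reactive a ylide. It reasoned that joining two molecules would add an entropic penalty, and that the cost at C5 would add more. The forecaster concluded that the transition state should be early, because the ring would be far from closed and the long bond would be hardly formed.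

Now I turn to the calculation. The path runs in one stage.

I begin at the methyl-bearing end of the ylide. The optimised structure has C2-C5 at 2.48 Å at the transition state. The forecast of 2.50 Å for C2-C5 came out 0.02 Å too long, which counts as a hit.

Next comes the methylene end. The same structure has C3-C4 at 2.48 Å. The forecast of 2.15 Å for C3-C4 came out 0.33 Å too short.

For scale, I look at the closed ring. It has C2-C5 at 1.57 Å at the product end of the path and C3-C4 at 1.53 Å.

Lengths are one measure. Bonding is another, and I fix its terms now. The charges are IAO charges and the bond orders are of Wiberg's kind, in the IAO basis, at B3LYP-D3(BJ)/def2-SVP.

How much of each new bond exists at the saddle point? Here I read a bond order of 0.25 for C2-C5 at the transition state and a bond order of 0.25 for C3-C4. The bonds of the partners carry a bond order of 1.57 for C5-C4, a bond order of 1.30 for C2-N1 and a bond order of 1.33 for C3-N1.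

How far along is the step? C2-C5 has covered 25% of the way to its product bond order, and C3-C4 has covered 24% of the way to its product bond order. The two forming bonds have made 24% of their change in bond order on average. The blind forecast that the transition state would be early holds: the transition state is early.

Next I compare the two new bonds. At the transition state, C2-C5 and C3-C4 are about equally far along, and along the path C2-C5 and C3-C4 change together. The step has a synchronicity of 0.97 at the transition state.

Which way does the charge go? Partner A has given up 0.18 e of charge at the transition state, and partner B has taken up 0.18 e of charge at the transition state. The orbitals come next. Partner A has the HOMO of partner A at -4.1 eV at B3LYP-D3(BJ)/def2-SVP, and partner B has the LUMO of partner B at -0.3 eV at B3LYP-D3(BJ)/def2-SVP. The gap from the HOMO of partner B to the LUMO of partner A at B3LYP-D3(BJ)/def2-SVP, 7.4 eV, is larger than the gap from the HOMO of partner A to the LUMO of partner B at B3LYP-D3(BJ)/def2-SVP, 3.8 eV.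

That leaves the energies. Unless the sentence names something else, read every energy as free energy (low modes after Grimme, 1 atm) at ωB97M-V/def2-TZVP on geometries from B3LYP-D3(BJ)/def2-SVP in the gas phase and every barrier as measured from the separated molecules.

I start with the shape each partner must take on. The electronic distortion energy of partner A at B3LYP-D3(BJ)/def2-SVP in the gas phase, 8.1 kcal/mol, and that of partner B, 8.5 kcal/mol, are about the same. Against that stands an electronic interaction energy of -20.4 kcal/mol between the two distorted partners at the transition state at B3LYP-D3(BJ)/def2-SVP in the gas phase.

The ring closure carries a reaction energy of -51.4 kcal/mol at ωB97M-V/def2-TZVP//B3LYP-D3(BJ)/def2-SVP in the gas phase, in free energy (low modes after Grimme, 1 atm), between the separate, relaxed molecules of the two sides.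

How high is the climb? Level after level on the same structures (the saddle point and the minima on both sides, from B3LYP-D3(BJ)/def2-SVP), the barrier in free energy (low modes after Grimme, 1 atm) above the separated molecules in the gas phase reads 13.0 kcal/mol at B3LYP-D3(BJ)/def2-SVP, 18.8 kcal/mol at B3LYP-D3(BJ)/def2-TZVP, 17.9 kcal/mol at M06-2X/def2-TZVP, 14.8 kcal/mol at ωB97X-D/def2-SVP and 18.2 kcal/mol at ωB97M-V/def2-TZVP. The blind forecast of 21.0 kcal/mol for the barrier in free energy (low modes after Grimme, 1 atm) above the separated molecules at ωB97M-V/def2-TZVP//B3LYP-D3(BJ)/def2-SVP in the gas phase came out 2.8 kcal/mol too high.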